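Two bonds have to break in `CC(=O)OC[n:4]1[n:6][c:3](-c2ccccc2)[o:7][c:1]1=O>>CC(=O)OC[N-:4][N+:6]#[C:3]c1ccccc1.O=[C:1]=[O:7]`: C3-O7 and N4-C1. Left side, then. The five-membered ring runs C1, O7, C3, N6, N4 and back to C1. C3 carries the phenyl group, N4 carries the methylene that leads to the acetate ester, and C1 carries the carbonyl oxygen. Cut C3-O7 and N4-C1 and the ring opens in two places, so it comes apart into two fragments. One fragment is C1 with O7 and the carbonyl oxygen, and it leaves as carbon dioxide; C1-O7 rises to a double bond. The other fragment keeps N4, N6 and C3 in an open chain, with the phenyl group on C3 and the ester-bearing methylene on N4. In that chain C3-N6 is drawn as a triple bond, N6 carries a formal positive charge and N4 a formal negative charge.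

As drawn, from left to right, this step is a loss of carbon dioxide from a 1,3,4-oxadiazol-2(3H)-one to a nitrile imine.

The saddle point and the minima on both sides were optimised at B3LYP-D3(BJ)/def2-SVP; every other level in these notes is a single point on those geometries. What does it cost to reach this saddle point? How far does that number differ from one level to another? And how far apart do the two ends of the step lie at each level?

Convention, for my later self: barriers are counted from the reactant at its lowest located minimum; unless something else is named they are given in electronic energy, in the gas phase, at B3LYP-D3(BJ)/def2-SVP.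

Shifts come ahead of the barriers. The first level to look at swaps only the basis set: set against B3LYP-D3(BJ)/def2-SVP, B3LYP-D3(BJ)/def2-TZVP//B3LYP-D3(BJ)/def2-SVP lowers the barrier, counted from the reactant at its lowest located minimum, by 3.1 kcal/mol, both in electronic energy in the gas phase. A different functional comes next, on the basis set of the level just named: set against B3LYP-D3(BJ)/def2-SVP, ωB97M-V/def2-TZVP//B3LYP-D3(BJ)/def2-SVP raises the barrier, counted from the reactant at its lowest located minimum, by 5.3 kcal/mol, both in electronic energy in the gas phase. The third level pairs another functional with the basis set of the geometry's own level: set against B3LYP-D3(BJ)/def2-SVP, ωB97X-D/def2-SVP//B3LYP-D3(BJ)/def2-SVP raises the barrier, counted from the reactant at its lowest located minimum, by 7.0 kcal/mol, both in electronic energy in the gas phase.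

Now the barriers themselves, same order of levels, opening with the geometry's own level: the barrier in electronic energy above the reactant at its lowest located minimum in the gas phase, always with the saddle point and the minima on both sides as optimised at B3LYP-D3(BJ)/def2-SVP, comes to 51.3 kcal/mol at B3LYP-D3(BJ)/def2-SVP, 48.2 kcal/mol at B3LYP-D3(BJ)/def2-TZVP, 56.7 kcal/mol at ωB97M-V/def2-TZVP and 58.3 kcal/mol at ωB97X-D/def2-SVP.

Now the two ends of the step, with `CC(=O)OC[N-][N+]#Cc1ccccc1` and `O=C=O` on one side and `CC(=O)OCn1nc(-c2ccccc2)oc1=O` on the other. For these molecules the calculation has a reaction energy of 44.4 kcal/mol in electronic energy between the separate, relaxed molecules of the two sides at B3LYP-D3(BJ)/def2-SVP in the gas phase. Next comes a reaction energy of 37.5 kcal/mol in electronic energy between the separate, relaxed molecules of the two sides at B3LYP-D3(BJ)/def2-TZVP//B3LYP-D3(BJ)/def2-SVP in the gas phase. Then there is a reaction energy of 48.6 kcal/mol in electronic energy between the separate, relaxed molecules of the two sides at ωB97M-V/def2-TZVP//B3LYP-D3(BJ)/def2-SVP in the gas phase. Closing the set stands a reaction energy of 51.6 kcal/mol in electronic energy between the separate, relaxed molecules of the two sides at ωB97X-D/def2-SVP//B3LYP-D3(BJ)/def2-SVP in the gas phase.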